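Start by reading what sits at each reacting atom in the reaction as drawn: `COc1ccc([C:9]#[N+:2][O-:3])cc1.C[C:5]#[CH:1]>>COc1ccc(-[c:9]2[n:2][o:3][cH:1][c:5]2C)cc1`. As drawn, from left to right, this step is a 1,3-dipolar cycloaddition of a nitrile oxide to an alkyne. What does C9 carry? It carries an aryl group, a benzene ring with a methoxy group para to C9, and it has a triple bond to N2. N2 bears the formal positive charge, and O3, bonded to N2, bears the formal negative charge. Now turn to the other molecule, propyne. Which end is which? C5 is the internal alkyne carbon and carries a methyl group, while C1 is the terminal carbon and carries a hydrogen. Which bonds must form? There are two: C9-C5 forms between the aryl-bearing carbon and the methyl-bearing carbon, and O3-C1 forms between the oxygen and the terminal carbon. And what about the triple bonds? C9-N2 and C5-C1, each drawn triple on the left, are drawn as ring bonds on the right. The product has a five-membered ring of one oxygen, one nitrogen and three carbons, and you will find no formal charge in it. A solvent model enters by single points alone, on the geometries optimised in the gas phase; barriers are told in electronic energy, at B3LYP-D3(BJ)/def2-SVP; a barrier is counted from the separated molecules. In the gas phase this step's barrier is 12.9 kcal/mol; in a conductor-like polarizable continuum model of acetonitrile it is 14.4 kcal/mol: a change of +1.5 kcal/mol. In the class as counted, 285 steps, the median of the shifts is +2.0 kcal/mol, and +1.1 kcal/mol to +2.9 kcal/mol is the span of eight in ten; this step is one of the counted; it lies within that span. With a further step of the class in view, the class's rule gives that step's barrier in the conductor-like model of acetonitrile as the one in the gas phase plus 2.0 kcal/mol, plus or minus 0.9 kcal/mol, the span's greatest distance from the median; the margin takes up the spread of the shift: how near a continuum model comes to a real solvent is another matter. Carried out on this step, the rule gives 12.9 kcal/mol plus 2.0 kcal/mol, that is 14.9 kcal/mol; computed in the conductor-like model of acetonitrile, the barrier is 14.4 kcal/mol, a distance of 0.5 kcal/mol, inside the margin; the barrier in the gas phase, left as it is, lies 1.5 kcal/mol from the value computed in the conductor-like model of acetonitrile.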